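Nothing here is taken on trust, so begin with the drawing: `C[c:11]1[n:10][n:1][cH:4][n:2][n:6]1.COC[C:9]#[CH:3]>>COC[C:9]1=[CH:3][C@:11]2(C)[N:10]=[N:1][C@H:4]1[N:2]=[N:6]2`. The molecule `C[c:11]1[n:10][n:1][cH:4][n:2][n:6]1` is a six-membered ring with four nitrogens. C11 carries a methyl group and has N10 and N6 as neighbours. C4 carries a hydrogen and has N1 and N2 as neighbours. In `[CH:3]#[C:9]COC`, C3 is the alkyne end with a hydrogen, and C9 bears the methoxymethyl group. The bonds that must form are C11-C3 and C4-C9. C3-C9 is drawn triple in the alkyne and double in `COC[C:9]1=[CH:3][C@:11]2(C)[N:10]=[N:1][C@H:4]1[N:2]=[N:6]2`, where N10-N1 and N6-N2 are drawn double as well. All four nitrogens stay in that drawn structure.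

The step drawn here, read from left to right, is a Diels-Alder reaction of an azine with an alkyne.

From these structures one would expect a single stage through one transition state. The forecaster reasoned that C11-C3 would run somewhat ahead of C4-C9, since C3 should be the better donor. The forecaster thought that bending the linear alkyne would cost energy, and it reasoned that the methyl group on C11 would add to the barrier. The forecaster reasoned that a strongly exothermic step would pass its transition state early, with both forming bonds still long.

The setting, unless another is named: electronic energy, B3LYP-D3(BJ)/def2-SVP, the gas phase, with a barrier measured from the complex of the two partners. Likewise, by bond order is meant the Wiberg bond order in the IAO basis, by charge the IAO charge.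

Where does the transition state lie? The transition state lies at 43% of the stretch of the path in which the bonds change. What do C11-C3 and C4-C9 look like there? 43% into the stretch of the path in which the bonds change, the electronic energy at B3LYP-D3(BJ)/def2-SVP in the gas phase stands at 19.8 kcal/mol above the complex of the two partners; C11-C3 is 2.18 Å long (bond order 0.31), C4-C9 is 2.18 Å long (0.31). How far have the two forming bonds come at this point? The blind forecast that the transition state would be early holds: at the transition state the two forming bonds stand, on average, at 30% of their change in bond order; under 40% counts as early and over 60% as late, so it is early; the per cent of the stretch measures something else, the place on the way.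

How high is this barrier? The calculation gives a barrier of 21.7 kcal/mol above the complex of the two partners, in electronic energy at ωB97M-V/def2-TZVP//B3LYP-D3(BJ)/def2-SVP in the gas phase. Beside that stands a barrier of 19.8 kcal/mol above the complex of the two partners, in electronic energy at B3LYP-D3(BJ)/def2-SVP in the gas phase. The blind forecast of 20.0 kcal/mol for the barrier in electronic energy above the complex of the two partners at B3LYP-D3(BJ)/def2-SVP in the gas phase came out 0.2 kcal/mol too high, which counts as a hit.

Do C11-C3 and C4-C9 change one after the other? The blind forecast that C11-C3 would change before C4-C9 along the path does not hold: along the path C11-C3 and C4-C9 change together. And at the transition state itself? C11-C3 and C4-C9 are about equally far along at the transition state. How many stages does the path need? The blind forecast that the path would run in one stage holds: along the path the bonds change in one stage.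

What of C11-C3 and C4-C9 at a point beyond the saddle? 96% into the stretch of the path in which the bonds change, the electronic energy at B3LYP-D3(BJ)/def2-SVP in the gas phase stands at 23.0 kcal/mol below the complex of the two partners; C11-C3 is 1.60 Å long (bond order 0.95), C4-C9 is 1.58 Å long (0.94). At 96% of that stretch the path is not yet at its end: the energy there lies 11.5 kcal/mol above the minimum at the product end of the path. The step has a reaction energy that comes to -34.5 kcal/mol between the minima at the two ends of the path, in electronic energy at B3LYP-D3(BJ)/def2-SVP in the gas phase.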